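`Clc1ccccc1-[c:9]1[n:6][n:11][cH:5][n:10][n:2]1.C[C:1]#[CH:4]`

How high is the barrier for the addition of propyne to a tetrazine when the group on C9 is 2-chlorophenyl, and when it is bromo?

The two reactions as drawn are `Clc1ccccc1-[c:9]1[n:6][n:11][cH:5][n:10][n:2]1.C[C:1]#[CH:4]>>C[C:1]1=[CH:4][C@:9]2(c3ccccc3Cl)[N:6]=[N:11][C@H:5]1[N:10]=[N:2]2` and `Br[c:9]1[n:6][n:11][cH:5][n:10][n:2]1.C[C:1]#[CH:4]>>C[C:1]1=[CH:4][C@:9]2(Br)[N:6]=[N:11][C@H:5]1[N:10]=[N:2]2`. In the ring, C9 carries the varied group and C5 carries a hydrogen. In propyne, C1 carries the methyl group and C4 a hydrogen. Two bonds form, C9-C4 and C5-C1. The varied group sits on C9, an atom that gains a bond.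

The forecaster reasoned that the barrier would depend on how low the empty orbital of the ring lay and how easily the ring bent toward propyne. It reasoned that bromine would pull on the ring through its electronegativity and would lower that orbital. Bromine was thought to be compact, and C9 should then pyramidalize at small cost. The forecaster expected the ortho chlorine to twist the phenyl ring and to cut its conjugation. It expected the large aryl group to add a penalty as C9 turned tetrahedral. The forecaster concluded that the bromo member should have the lower barrier, and it expected a definite gap.

Unless the sentence names something else, read every energy as electronic energy at ωB97M-V/def2-TZVP on geometries from B3LYP-D3(BJ)/def2-SVP in the gas phase and every barrier as measured from the separated molecules. The blind forecast that the bromo member would have the lower barrier does not hold: the barrier in electronic energy above the separated molecules at ωB97M-V/def2-TZVP//B3LYP-D3(BJ)/def2-SVP in the gas phase for the 2-chlorophenyl member, 15.8 kcal/mol, is lower than that for the bromo member, 17.0 kcal/mol. On the size of the gap, the blind forecast of 2.0 kcal/mol for the gap by which the bromo member would lie below the other, both barriers taken in electronic energy above the separated molecules at ωB97M-V/def2-TZVP//B3LYP-D3(BJ)/def2-SVP in the gas phase, came out 3.2 kcal/mol too large. Read from one member to the other, the barrier in electronic energy above the separated molecules at ωB97M-V/def2-TZVP//B3LYP-D3(BJ)/def2-SVP in the gas phase of the 2-chlorophenyl member lies 1.2 kcal/mol below that of the bromo member.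

The next thing to inspect is each member's transition state. By bond order is meant the Wiberg bond order in the IAO basis, at B3LYP-D3(BJ)/def2-SVP. The bonds to ask about are C9-C4, on the atom bearing the varied group, and then C5-C1. Taking the bromo member, C5-C1 at the transition state of the bromo member, 2.19 Å, is longer than C9-C4, 2.15 Å, and at the transition state of the bromo member, C9-C4 and C5-C1 are about equally far along. Turning to the 2-chlorophenyl member, C9-C4 at the transition state of the 2-chlorophenyl member, 2.18 Å, and C5-C1, 2.16 Å, are about the same, and at the transition state of the 2-chlorophenyl member, C5-C1 and C9-C4 are about equally far along. Set side by side, the two members are about the same in the C9-C4 distance, the C5-C1 distance, the share of its change in bond order that C9-C4 has made and the share of its change in bond order that C5-C1 has made, all at the transition state. On the place of the saddle point along the path, the transition state is early in both members.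

The step ends in the bridged adducts `C[C:1]1=[CH:4][C@:9]2(c3ccccc3Cl)[N:6]=[N:11][C@H:5]1[N:10]=[N:2]2` and `C[C:1]1=[CH:4][C@:9]2(Br)[N:6]=[N:11][C@H:5]1[N:10]=[N:2]2`. As drawn there, N2-N10 rises to a double bond, and so does N6-N11, while C1-C4 drops from a triple to a double bond. For these end points, the reaction energy in electronic energy between the separate, relaxed molecules of the two sides at ωB97M-V/def2-TZVP//B3LYP-D3(BJ)/def2-SVP in the gas phase for the bromo member, -40.0 kcal/mol, and that for the 2-chlorophenyl member, -40.3 kcal/mol, are about the same. Finally, the barrier in electronic energy above the separated molecules at B3LYP-D3(BJ)/def2-SVP in the gas phase for the bromo member, 13.5 kcal/mol, is higher than that for the 2-chlorophenyl member, 11.6 kcal/mol.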